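Look at the reactant `C[C:1](=O)[CH:6](N)[CH:4]=[C:9]=N` as drawn. C1 is the carbonyl carbon of an acetyl group, and it is bonded to C6. C6 also carries an amino group and one hydrogen, and its other carbon neighbour is C4. C4 is doubly bonded to C9, and C9 is doubly bonded to a terminal nitrogen, so the three carbons C6, C4 and C9 stand in a row with a cumulated pair of double bonds beyond C4. In the product `[H]/N=[C:9]([C:1](C)=O)/[CH:4]=[CH:6]\N` the acetyl group sits on C9, which keeps a double bond to nitrogen, and the amino group sits on a carbon-carbon double bond.

Setting the two drawings side by side gives the list of changes. C1-C6 breaks. C1-C9 forms. C9-C4 drops to a single bond, and C4-C6 rises to a double bond. The acetyl group is exchanged between the two outer carbons of a three-carbon unit, and the reacting atoms C1, C6, C4 and C9 make a ring of four atoms at the transition state.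

What would one expect from the drawings alone? The forecaster pictured C1 bridging C6 and C9, with both partial bonds expected to be long. The forecaster reasoned that the amino group pushes electron density into C6. It reasoned that the cumulated unit could take up the electron pair left on C6 when C1 departs, and that this charge could spread through C4 to C9 and the nitrogen, though it was mistaken about the nitrogen: the two cumulated π bonds are at right angles, so resonance carries the charge only as far as C9. The forecaster judged the acetyl carbon to be a reasonable migrating group, since its carbonyl carbon was thought to be electrophilic. The forecaster concluded that this push and pull should make the cleavage of C1-C6 the more advanced event, with C1-C9 expected to be the longer contact. The forecaster argued that the polar character should bring the barrier below that of a plain hydrocarbon shift of this kind, while the bridged geometry was expected to keep it from being small.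

Now the saddle point itself. For the two contacts to C1 the calculation finds that C1-C6 at the transition state, 2.24 Å, is longer than C1-C9, 1.90 Å. On the breaking bond: the blind forecast of 2.15 Å for C1-C6 at the transition state was 0.09 Å too short, which counts as a hit. On the forming bond: the forecast of 2.25 Å for C1-C9 was 0.35 Å too long.

Distances alone do not say how much bonding is left, and for that a convention is needed: bond orders are Wiberg bond orders in the IAO basis and charges are IAO charges, at B3LYP-D3(BJ)/def2-SVP on the data set's geometries. The calculation gives a bond order of 0.29 for C1-C6 at the transition state and a bond order of 0.48 for C1-C9. On how far each has come: C1-C6 has made 70% of its change in bond order, and C1-C9 has made 50% of its change in bond order. On the two changing bonds: the blind forecast that C1-C6 would be further along than C1-C9 at the transition state has the numbers leaning in its favour: they put C1-C6 ahead, though not by enough on every measure for a firm call. The carbon backbone shows a bond order of 1.62 for C9-C4 at the transition state and a bond order of 1.08 for C4-C6. How polar is the migrating carbon? The calculation finds a charge of 0.25 e on C1, next to a charge of 0.06 e on C6. As to where the saddle point stands between the two sides, the two forming and breaking bonds have made 60% of their change in bond order on average, and this is a late transition state.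

That leaves the energies, and a word on how they are counted: energies are given in electronic energy at B3LYP-D3/TZVP in the gas phase, unless something else is named, and a barrier is counted from the reactant as the data set optimised it on its own. The RGD1 data set gives the energies, at B3LYP-D3/TZVP; ours, on the set's geometries, are the bond orders and charges, at B3LYP-D3(BJ)/def2-SVP; the set assigned the saddle point to this reaction with a trained classifier, and it reports no path followed from it at a DFT level. The data set lists this step in the opposite direction: the side told here as the reactant is the one that it lists as the product, and the barrier told here is counted from the data set's own energies of the saddle point and of that side.

How high is the climb? The calculation gives a barrier in electronic energy at B3LYP-D3/TZVP in the gas phase (above the reactant as the data set optimised it on its own) that comes to 57.7 kcal/mol. On the barrier: the blind forecast of 28.0 kcal/mol for the barrier in electronic energy at B3LYP-D3/TZVP in the gas phase (above the reactant as the data set optimised it on its own) was 29.7 kcal/mol too low. How do the two sides compare? The calculation gives a reaction energy of -24.3 kcal/mol in electronic energy at B3LYP-D3/TZVP in the gas phase (between the molecules of the two sides, each as the data set optimised it on its own). For the way back the calculation gives an 82.0 kcal/mol reverse barrier in electronic energy at B3LYP-D3/TZVP in the gas phase (above the product as the data set optimised it on its own).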